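Which bonds change, and between which labelled atoms, in the step `CC(=O)OCc1ccc(-[c:5]2[n:9][s:8][c:4](=O)[o:2]2)o1>>CC(=O)OCc1ccc([C:5]#[N+:9][S-:8])o1.O=[C:4]=[O:2]`?

The labelled atoms C5, N9, S8, C4 and O2 make up the heterocycle of `CC(=O)OCc1ccc(-[c:5]2[n:9][s:8][c:4](=O)[o:2]2)o1`, and two groups stand on it. C5 bears a furan ring, joined through a furan carbon next to the furan oxygen, and C4 bears a carbonyl oxygen outside the ring, an atom that carries no label. N9, S8 and O2 bear no substituent. The other carbon next to the furan oxygen bears a methylene group, and that methylene is bound to the oxygen of an acetate ester.

The step drawn here, read from left to right, is a loss of carbon dioxide from a 1,3,4-oxathiazol-2-one to a nitrile sulfide.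

The heterocycle is a five-membered ring. Going round it, one meets C5, N9, S8, C4 and O2, and O2 closes back onto C5. S8 therefore stands between N9 and C4, and O2 stands between the two ring carbons. C5 has the furan carbon, N9 and O2 as neighbours, while C4 has S8, O2 and the carbonyl oxygen. The reactant carries no formal charge.

Two ring bonds break: C5-O2 and S8-C4. They divide the ring into a fragment of two ring atoms, C4 and O2, and a fragment of three, C5, N9 and S8. The nitrogen-sulfur bond stays in place. C4-O2 rises to a double bond, and C5-N9 rises to a triple bond. The furan ring, the methylene group and the ester group are the same on both sides of the arrow.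

One molecule gives two. In `O=[C:4]=[O:2]`, C4 bears O2 and the carbonyl oxygen, each by a double bond. In `CC(=O)OCc1ccc([C:5]#[N+:9][S-:8])o1`, C5 bears the furan ring and a triple bond to N9, N9 bears a formal positive charge, and S8, now the terminal atom, bears a formal negative charge.

In this class one molecule passes through the saddle point; level, geometries and harmonic frequencies: B3LYP-D3(BJ)/def2-SVP; an ideal gas, 298.15 K, 1 atm; barriers count from the reactant at its lowest located minimum.

From electronic to Gibbs free energy a barrier adds three changes: zero-point energy, thermal enthalpy, and entropy times minus the temperature.

A correction of -3.9 kcal/mol leads from 35.1 kcal/mol in electronic energy to 31.2 kcal/mol in free energy.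

The entropy term alone comes to -2.4 kcal/mol: a single molecule keeps its translation and nearly all its rotation on the way to the saddle point.

In the 197 reactions counted for this class the median correction is -3.4 kcal/mol, four in five from -4.0 kcal/mol to -2.9 kcal/mol; here it lies inside that range.

What to try on a further reaction of the class: take off 3.4 kcal/mol, allow a margin of 0.6 kcal/mol; at least four cases in five stayed inside that.

Here: 35.1 kcal/mol less 3.4 kcal/mol leaves 31.7 kcal/mol, against 31.2 kcal/mol computed: 0.5 kcal/mol apart, inside the margin.

How often such an estimate holds was counted on some computed cases of the class; for further cases it may hold less often.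

This step's electronic barrier is better taken from ωB97M-V/def2-TZVP, which on the same geometries gives 43.4 kcal/mol.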